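How far along its path does the saddle point lie when this amine borane meets this aldehyde, and does the step go with others of its class?

Let us start with the reaction as drawn, `[BH3-:6][NH3+:7].COc1ccc(C[CH:9]=[O:1])cc1>>[BH2:6][NH2:7].COc1ccc(C[CH2:9][OH:1])cc1`, and look at what sits on each atom that takes part. As drawn, from left to right, this step is a transfer of two hydrogens from an amine borane to a carbonyl group.

Take the amine borane `[BH3-:6][NH3+:7]` on its own. Its boron atom B6 and its nitrogen atom N7 are bonded to each other, with a formal negative charge on B6 and a formal positive charge on N7. B6 bears three hydrogens, and H6 is the one that moves. N7 also bears three hydrogens, and H7 is the one that moves. Beyond these hydrogens and each other, B6 and N7 carry nothing at all.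

Now look at the aldehyde `COc1ccc(C[CH:9]=[O:1])cc1`. Its carbonyl carbon C9 is double-bonded to O1, carries one hydrogen of its own and is joined to a methylene group. The methylene carbon is bonded to a benzene ring, and that ring carries a methoxy group para to the methylene carbon. The methylene group therefore stands between C9 and the ring, and neither the ring nor the methoxy group is attached directly to C9. O1 is bonded to C9 alone.

With the substituents in view, we can count the bonds. Two bonds form: H7-O1 gives the oxygen a hydrogen, and H6-C9 is a new bond at the carbonyl carbon. Two bonds break: H7-N7 is lost at the nitrogen and B6-H6 is lost at the boron. H6 therefore passes from B6 to C9, and H7 passes from N7 to O1. C9-O1 drops to a single bond. Read across the two molecules, the changes fall on two pairs of neighbouring atoms: B6 and N7 in one molecule, C9 and O1 in the other. Both hydrogens leave one molecule, and both arrive on the other.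

On the right of the arrow stand `[BH2:6][NH2:7]` and `COc1ccc(C[CH2:9][OH:1])cc1`. In `[BH2:6][NH2:7]`, B6 and N7 each keep two hydrogens and are drawn without formal charges. In `COc1ccc(C[CH2:9][OH:1])cc1`, C9 carries two hydrogens, the former H6 among them, and O1 carries the former H7 as a hydroxyl group. The methylene group, the ring and the methoxy group are drawn as they were in the aldehyde.

How far a bond has come means the share that it has made of its change in Wiberg bond order between the path's two ends; energies are electronic, at B3LYP-D3(BJ)/def2-SVP, in the gas phase, counted from the complex of the two partners. The step has a barrier of 10.0 kcal/mol and a reaction energy of -17.8 kcal/mol. The saddle point in numbers: H7-O1 1.36 Å (bond order 0.29), H6-C9 1.37 Å (bond order 0.44), H7-N7 1.15 Å (bond order 0.60) and B6-H6 1.38 Å (bond order 0.50). There the four forming and breaking bonds have come 39% of their way on the mean; in its class, 97 steps computed alike, the median is 38% and eight of ten lie between 35% and 41%: this step lies inside that span. Cut in two at their median reaction energy, -15.3 kcal/mol, these steps part so: the more downhill half has its saddle points at a median of 38%, the other half at 39%: in this class the two halves do not part clearly; this step is of the more downhill half. Beside two other classes computed alike, from the most downhill on, each with its median reaction energy and the median of how far the bonds have come at its saddle points: 145 steps of the kind a 1,3-dipolar cycloaddition of an azide to an alkyne: -66.6 kcal/mol, 22%; this step's own class, 97 steps: -15.3 kcal/mol, 38%; 45 steps of the kind a loss of dihydrogen from a cyclohexa-1,4-diene to an arene: -3.4 kcal/mol, 47%.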